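The forecaster reasoned that the reactant `C[C:4](=O)[N:7](O)[C:9](N)=[C:5](C)C` would undergo an intramolecular shift of its acetyl group. To the forecaster, C5 was the nucleophilic end of an enamine unit. It reasoned that N7 could let the acyl carbon go because its lone pair would turn toward C9 in the product `C[C:4](=O)[C:5](C)(C)/[C:9](N)=[N:7]/O`. The forecaster pictured C5 attacking the carbonyl carbon C4 while the link from C4 to N7 would stretch.

The drawn structures fix the bookkeeping. In the reactant C4 is bonded to N7, N7 to C9, and C9 is doubly bonded to C5, which carries two methyl groups. In the product C4-N7 is broken and C5-C4 is a new bond. C5-C9 drops to a single bond. C9-N7 rises to a double bond. N7 keeps its hydroxyl group and C9 its amino group on both sides. The four labelled atoms C4, N7, C9 and C5 make up a ring of four atoms at the transition state.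

On the height of the barrier, the forecaster argued that a four-membered arrangement would be costly. It reasoned that a quaternary carbon would have to be made at C5. The forecaster thought that the hydroxyl and amino groups would help N7 take up the electrons. The barrier was expected to lie above that of a simple proton transfer and below that of a homolysis. The forecaster assumed that the product would lie somewhat below the reactant. From the ring geometry and that energy balance, it reasoned that the transition state should be central. Both partial bonds were expected to be long, and the forming one was expected to be the longer of the two.

The geometry comes before the energies. The calculation gives 1.52 Å for C4-N7 and 2.07 Å for C5-C4 at the transition state. For what follows on electron distribution, charges are IAO charges and bond orders are Wiberg bond orders in the IAO basis, at B3LYP-D3(BJ)/def2-SVP on the data set's geometries. At the saddle point the calculation gives a bond order of 0.81 for C4-N7 at the transition state and a bond order of 0.43 for C5-C4. The two bonds of the three-atom bridge show a bond order of 1.10 for C5-C9 and a bond order of 1.42 for C9-N7. On the share of change in each: C4-N7 has made 19% of its change in bond order, and C5-C4 has made 46% of its change in bond order. C5-C4 is further along than C4-N7 at the transition state. On average the two forming and breaking bonds stand at 32% of their change in bond order at the transition state. The charges found by the calculation are C4 with a charge of 0.38 e, C5 with a charge of -0.13 e and N7 with a charge of 0.01 e.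

The energies need a convention: unless something else is named, an energy here is an electronic energy at B3LYP-D3/TZVP in the gas phase, and a barrier is counted from the reactant as the data set optimised it on its own. The RGD1 data set gives the energies, at B3LYP-D3/TZVP; ours, on the set's geometries, are the bond orders and charges, at B3LYP-D3(BJ)/def2-SVP; the set assigned the saddle point to this reaction with a trained classifier, and it reports no path followed from it at a DFT level. The data set lists this step in the opposite direction: the side told here as the reactant is the one that it lists as the product, and the barrier told here is counted from the data set's own energies of the saddle point and of that side. For the acyl shift the calculation gives a barrier in electronic energy at B3LYP-D3/TZVP in the gas phase (above the reactant as the data set optimised it on its own) that comes to 38.8 kcal/mol. Between the two sides it gives a reaction energy of -6.6 kcal/mol in electronic energy at B3LYP-D3/TZVP in the gas phase (between the molecules of the two sides, each as the data set optimised it on its own). For the back reaction it gives a reverse barrier in electronic energy at B3LYP-D3/TZVP in the gas phase (above the product as the data set optimised it on its own) that comes to 45.4 kcal/mol.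

The verdicts can be taken item by item. On the barrier: the blind forecast of 33.0 kcal/mol for the barrier in electronic energy at B3LYP-D3/TZVP in the gas phase (above the reactant as the data set optimised it on its own) lies 5.8 kcal/mol under the calculated value. On the breaking bond: the blind forecast of 1.95 Å for C4-N7 at the transition state is 0.43 Å longer than the calculated value. On the forming bond: the forecast of 2.15 Å for C5-C4 is 0.08 Å longer than the calculated value and counts as a hit. On the position of the saddle point: the blind forecast that the transition state would be central does not hold: this is an early transition state.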